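In `Clc1ccccc1[C:1]#[N+:3][N-:8][C:10]1=[C:4]([CH3:2])CCC1>>Clc1ccccc1/[CH:1]=[N:3]/[N:8]=[C:10]1/CCC[C:4]1=[CH2:2]`, C1 carries a phenyl ring with chlorine on its ortho carbon, and C2 is a methyl carbon standing on the ring atom C4, with H2 among its three hydrogens. As drawn, from left to right, this step is a [1,6] shift of hydrogen from a methyl group, cis to the dipole on the far carbon of the vinyl group, to the nitrile carbon of an N-vinyl nitrile imine, giving an azine. This shift is one of two rival steps of this nitrile imine, and this calculation does not show it to beat the other, ring closure to a 4H-pyrazole.

What is the molecule on the left? The species `[CH3:2][C:4]1=[C:10]([N-:8][N+:3]#[C:1]c2ccccc2Cl)CCC1` is a nitrile imine. C1 is triply bonded to N3, which bears a formal positive charge, and N3 is bonded to N8, which bears a formal negative charge. N8 stands on C10, and C10 is doubly bonded to C4. C1 holds no hydrogen here. Besides the phenyl ring, this molecule has a carbocycle of five members, three of them methylene groups.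

And the molecule on the right? The species `[CH2:2]=[C:4]1CCC/[C:10]1=[N:8]/[N:3]=[CH:1]/c1ccccc1Cl` is an azine and carries no formal charges. C1 bears the phenyl ring and the former H2 and is doubly bonded to N3. N8 is doubly bonded to C10. C4 stands next to C10 in the ring and carries C2 as an exocyclic methylene group.

Which bonds are new on the product side, and which are gone? H2-C1 forms and H2-C2 breaks: H2 passes from C2 to C1. C2-C4 rises to a double bond, and C10-N8 rises to a double bond. C4-C10 drops to a single bond, and N3-C1 drops from a triple to a double bond.

By reaction energy is meant the difference between the reactant and the product, each at its lowest located minimum; electronic energies in the gas phase are used throughout; the two levels differ in how the energy is computed, not in the structures: the geometries are those of B3LYP-D3(BJ)/def2-SVP. From B3LYP-D3(BJ)/def2-SVP to ωB97M-V/def2-TZVP this step's reaction energy goes from -19.8 kcal/mol to -27.5 kcal/mol: a shift of -7.7 kcal/mol. Over 99 counted steps of this class, the shift has its median at -7.2 kcal/mol; -8.6 kcal/mol to -5.9 kcal/mol holds eight of ten; this step is among those counted and lies inside that span. As to a further step of the class, the reaction energy at ωB97M-V/def2-TZVP is estimated as the one at B3LYP-D3(BJ)/def2-SVP less 7.2 kcal/mol, usually to within 1.4 kcal/mol, as far as that span reaches from the median; such a margin covers the move from one level to the other and says nothing of the error left at the second. For this step the rule yields -19.8 kcal/mol less 7.2 kcal/mol, that is -27.0 kcal/mol, against -27.5 kcal/mol at ωB97M-V/def2-TZVP, 0.5 kcal/mol away, inside the margin; if the 7.2 kcal/mol is left out, the gap comes to 7.7 kcal/mol.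

How often such an estimate holds was counted on some computed cases of the class; for further cases it may hold less often.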